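The bonds to be made in `COC(=O)C[C:1]#[N+:2][S-:5].C[C:4]#[C:7]C(F)(F)F>>COC(=O)C[c:1]1[n:2][s:5][c:4](C)[c:7]1C(F)(F)F` are C1-C7 and S5-C4. No bond breaks outright: C1-N2 and C7-C4 are both triple as drawn on the left, and both become ring bonds on the right.

What does each reactant bring? In `COC(=O)C[C:1]#[N+:2][S-:5]` the reacting chain runs C1, N2, S5. C1 carries a methylene group, and that methylene group leads on to the methyl ester. N2 bears the formal positive charge and S5 the formal negative charge. In `C[C:4]#[C:7]C(F)(F)F` the two reacting atoms are the alkyne carbons: C4 carries a methyl group, and C7 carries a trifluoromethyl group.

Which end meets which? As drawn, C1 of the chain is joined to C7, the carbon with the trifluoromethyl group. S5 at the other end of the chain is joined to C4, the carbon with the methyl group.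

What ring comes of this? The product `COC(=O)C[c:1]1[n:2][s:5][c:4](C)[c:7]1C(F)(F)F` contains a five-membered ring of three carbons, one nitrogen and one sulfur, and it bears no formal charge. Going round from C1, the ring atoms are N2, S5, C4 and C7, and C7 closes back onto C1. The nitrogen-sulfur bond of the chain stays in place as a ring bond. The methylene arm stands on C1, the trifluoromethyl group on C7 and the methyl group on C4, so the arm and the trifluoromethyl group are neighbours on the ring.

How do the neighbours of the reacting atoms change? C1, C7, C4 and S5 each take on one new neighbour, while N2 keeps the two it had.

Does anything leave or move? Every atom of both reactants appears in the product, and no hydrogen changes place. Three ring atoms come from one reactant and two from the other.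

Each number in a solvent rests on single points at the gas-phase geometries, in electronic energy at B3LYP-D3(BJ)/def2-SVP, and is set against the gas phase; the barrier is counted from the complex of the two partners; up to 0.5 kcal/mol counts as about the same.

The calculation gives this step a barrier of 12.1 kcal/mol in the gas phase.

In the conductor-like model acetonitrile raises the barrier by 1.6 kcal/mol and toluene raises it by 0.9 kcal/mol.

In SMD acetonitrile raises the barrier by 2.0 kcal/mol and toluene raises it by 1.3 kcal/mol.

Which of the two continuum models is used, the conductor-like one or SMD, moves the barrier by no more than 0.5 kcal/mol for either solvent.

The charges are IAO charges.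

The labelled atoms are, as drawn, C1, N2 and S5 of the chain and the alkyne carbons C4 and C7; at them C1-C7 and S5-C4 form, and C1-N2 and C7-C4 turn from triple bonds into ring bonds.

The labelled atoms bear about as much charge, whatever its sign, at the transition state as at the reactant end of the path.

In every 100 steps computed alike whose labelled atoms bear about as much charge, signs aside, at the transition state, acetonitrile in the conductor-like model lowers the barrier in 48, raises it in 17 and leaves it about the same in 35: this step belongs to the 17 with the higher barrier; in SMD acetonitrile raises this step's barrier.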